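What happens to this four-membered ring when it comes apart into two molecules, and how far does its barrier depend on the kind of calculation?

Let us take it from the structures, with labels on the reacting atoms: `C[C:6]1(O)[NH:1][C:8](=O)[CH2:2]1>>[H]/[N:1]=[C:6](/C)O.O=[C:8]=[CH2:2]`. Start with the groups on those atoms. C6 carries a methyl group and a hydroxyl group, N1 carries one hydrogen, C8 carries the carbonyl oxygen, and C2 is a methylene carbon with two hydrogens. That is the step in front of us, one reactant on the left and two products on the right. Steps of two public data sets, computed anew, with the same pattern of forming, breaking and order-changing bonds between the same elements make up its class.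

Now read the reactant, `C[C:6]1(O)[CH2:2][C:8](=O)[NH:1]1`, atom by atom. Its ring runs from C6 to N1, from N1 to C8, from C8 to C2, and from C2 back to C6. N1 and C8 make up an amide link inside the ring. C6 holds the ring nitrogen and the hydroxyl group on one carbon, and the methylene carbon C2 stands between C6 and the carbonyl carbon C8.

Two ring bonds break: C6-C2 and N1-C8. They are opposite edges of the ring and share no atom. The other two ring bonds are the ones that gain: C2-C8 rises to a double bond, and C6-N1 rises to a double bond. No hydrogen changes its atom in the drawing.

The ring is gone in the products. In `[H]/[N:1]=[C:6](/C)O` the new double bond joins C6 to N1, with C6 now bearing the methyl and hydroxyl groups and N1 its one hydrogen. In the ketene `[CH2:2]=[C:8]=O` the new double bond joins C2 to C8, with C8 now bearing the oxygen and C2 its two hydrogens.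

Gas phase, electronic energies, barriers from the minimum at the reactant end of the path; the geometries come from B3LYP-D3(BJ)/def2-SVP. The barrier of this step: 43.9 kcal/mol at B3LYP/def2-SVP; 43.3 kcal/mol at B3LYP-D3(BJ)/def2-SVP; the move, -0.6 kcal/mol. Of its class 85 steps are computed alike: for them that move has a median of -0.5 kcal/mol, and eight of ten lie between -0.8 kcal/mol and +0.1 kcal/mol: this step lies inside that span. A small median move, -0.5 kcal/mol: what counts on a next step of this class computed alike is the allowance, 0.6 kcal/mol around the barrier at B3LYP/def2-SVP with the median added: it held in eight of ten or more of these steps. On this step itself 43.9 kcal/mol with the median added gives 43.4 kcal/mol, 0.1 kcal/mol from the 43.3 kcal/mol at B3LYP-D3(BJ)/def2-SVP: within that allowance; with nothing added the two barriers lie 0.6 kcal/mol apart; this step is one of the 85 steps counted.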